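`Cl[C:4]([CH:7]=[CH2:3])=[CH2:2].O=C1C=CC(=O)[CH:9]=[C:1]1Cl`

What does exchanging the halogen on C4 of the diene do to the addition of that diene to `O=C1C=CC(=O)[C:1](Cl)=[CH:9]1`?

Both reactions share this partner, with a chlorine atom on C1 and a hydrogen on C9. In both, the diene chain C2, C4, C7, C3 meets the carbon-carbon double bond C1-C9. C3-C1 forms and C2-C9 forms. C7-C4 rises to a double bond, and C4-C2, C3-C7 and C1-C9 each drop to a single bond. The reacting atoms form a ring of six atoms, and the transition state is endo in both reactions.

One group differs. The chloro member, `[CH2:3]=[CH:7][C:4](=[CH2:2])Cl`, has chlorine on C4, and the fluoro member, `[CH2:3]=[CH:7][C:4](=[CH2:2])F`, has fluorine there. C4 gets no new bond of its own, yet it stands next to C2, one end of the new bond C2-C9, and its two carbon-carbon bonds change order.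

How high is the barrier in each member, and what happens at each transition state? Energies are given in electronic energy at ωB97M-V/def2-TZVP//B3LYP-D3(BJ)/def2-SVP in the gas phase, unless something else is named, and a barrier is counted from the separated molecules. Turning to the barrier, going from the fluoro member to the chloro member lowers the barrier in electronic energy above the separated molecules at ωB97M-V/def2-TZVP//B3LYP-D3(BJ)/def2-SVP in the gas phase by 1.1 kcal/mol, from 15.9 kcal/mol to 14.8 kcal/mol.

Now the transition states. By bond order is meant the Wiberg bond order in the IAO basis, by charge the IAO charge, at B3LYP-D3(BJ)/def2-SVP. The transition state is early in both members. Which of the two new bonds has come further, the one beside the varied group or the one at the other end of the diene? Comparing C2-C9 with C3-C1, at the transition state of the chloro member, C2-C9 is further along than C3-C1, and C2-C9 is further along than C3-C1 at the transition state of the fluoro member.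

What charge sits on C2, the atom beside the varied group? Here the charge on C2 at the transition state of the fluoro member, -0.27 e, is more negative than that at the transition state of the chloro member, -0.24 e. Across the other measures of the reacting atoms, the two members are about the same in the mean share of their change in bond order that the two forming bonds have made, the charge on C3, the charge on C1, the charge on C9 and the synchronicity, all at the transition state.

Where does each step end? The products are `O=C1C=CC(=O)[C@@:1]2(Cl)[CH2:3][CH:7]=[C:4](Cl)[CH2:2][C@@H:9]12` and `O=C1C=CC(=O)[C@:1]2(Cl)[CH2:3][CH:7]=[C:4](F)[CH2:2][C@H:9]12`, each with its halogen still on C4. The reaction energy in electronic energy between the separate, relaxed molecules of the two sides at ωB97M-V/def2-TZVP//B3LYP-D3(BJ)/def2-SVP in the gas phase for the chloro member, -46.2 kcal/mol, is lower than that for the fluoro member, -45.1 kcal/mol.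

Finally, for the barriers again, the barrier in electronic energy above the separated molecules at B3LYP-D3(BJ)/def2-SVP in the gas phase for the chloro member, 7.6 kcal/mol, is lower than that for the fluoro member, 9.0 kcal/mol.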